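In `Br[C:9]([CH:5]=[C:4]=[O:3])=[O:10].[CH:6]#[CH:7]>>Br[c:9]1[cH:5][c:4](=[O:3])[cH:7][cH:6][o:10]1`, the reacting oxygen O10 is the carbonyl oxygen on C9, and C9 also carries the bromine; the reacting carbon C4 is the ketene carbon, doubly bonded to O3 and to C5. The step drawn here, read from left to right, is a [4+2] cycloaddition of an alpha-oxoketene with an alkyne to a 4H-pyran-4-one. On the left stand two molecules. One is the bromine-bearing alpha-oxoketene, a chain of C9, C5 and C4 with one hydrogen on C5. The other is the plain alkyne, bare of any group, with one hydrogen each on C6 and C7. On the right stands one molecule, a six-membered ring made of O10, C9, C5, C4, C7 and C6. Two bonds are new: O10-C6 and C4-C7. Nothing is lost outright between any two atoms; the change in the drawing is in the bond types. C9-C5 rises to a double bond, while O10-C9 and C5-C4 each drop to a single bond. The triple bond C6-C7 drops to a double bond. Electronic energies in the gas phase are used throughout; reaction energies are differences between the separate, relaxed molecules of the two sides; one set of geometries, optimised at B3LYP-D3(BJ)/def2-SVP, serves both levels. The reaction energy of this step is -51.6 kcal/mol at B3LYP-D3(BJ)/def2-SVP, -44.4 kcal/mol at B3LYP-D3(BJ)/def2-TZVP; the shift is +7.2 kcal/mol. Among the 277 steps counted for this class, the median shift is +7.7 kcal/mol, with eight of ten between +7.0 kcal/mol and +8.8 kcal/mol; this step is among those counted and lies inside that span. With a further step of this class in hand, the estimate of the reaction energy at B3LYP-D3(BJ)/def2-TZVP is the value at B3LYP-D3(BJ)/def2-SVP plus 7.7 kcal/mol, allowing 1.1 kcal/mol, that span's farthest reach from its median; the margin is on the shift between the two levels alone, not on how accurate either level is. This step by the rule: -51.6 kcal/mol plus 7.7 kcal/mol comes to -43.9 kcal/mol; at B3LYP-D3(BJ)/def2-TZVP the calculation gives -44.4 kcal/mol, a gap of 0.5 kcal/mol, inside the margin.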